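`O=S(=O)(c1ccccc1)[N:9]=[N+:4]=[N-:7].N#C/[CH:2]=[CH:1]/C#N>>N#C[C@@H:2]1[N:9](S(=O)(=O)c2ccccc2)[N:4]=[N:7][C@H:1]1C#N`

`CSc1ccc([N:9]=[N+:4]=[N-:7])cc1.N#C/[CH:2]=[CH:1]/C#N>>CSc1ccc([N:9]2[N:4]=[N:7][C@H:1](C#N)[C@H:2]2C#N)cc1`

Taken from left to right as drawn, the one reaction is a 1,3-dipolar cycloaddition of an azide to an alkene and so is the other.

The phenylsulfonyl member and the 4-(methylthio)phenyl member have the same alkene on the left-hand side, with carbons C1 and C2 each bearing a cyano group. Beside it in each member stands an azide, a chain of three nitrogen atoms N9, N4 and N7, drawn with a formal positive charge on N4 and a formal negative charge on N7. N9 is the chain's substituted end. Each right-hand side is one molecule, a five-membered ring in which C2, N9, N4, N7 and C1 are joined in that order, and the ring closes through the C1-C2 bond. The bonds that the right-hand side has and the left-hand side has not are N9-C2 and N7-C1. As drawn, no bond between these atoms is gone, but C1-C2 drops to a single bond, N9-N4 drops to a single bond, and the formal charges on N4 and N7 are absent on the right.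

The one group that is changed is the substituent on N9, itself an atom whose bonds change. In the phenylsulfonyl member that substituent is joined to N9 through its sulfur atom, and the phenyl ring is bonded to the sulfur. In the 4-(methylthio)phenyl member a benzene ring is joined to N9 through one ring carbon, and the methylthio group stands para to that carbon, three ring bonds from it. On the right-hand side of each member the group stands on N9, a ring atom between C2 and N4.

Only the kind of energy changes; level and medium stay B3LYP-D3(BJ)/def2-SVP and the gas phase; the same structures, optimised at B3LYP-D3(BJ)/def2-SVP, are used for both kinds of energy, and the harmonic frequencies come from that level; reaction energies are ranked with their signs, the more negative being the lower, and not ranked at 1.0 kcal/mol or less apart; both reaction energies are defined alike: the difference between the separate, relaxed molecules of the two sides, with the left-hand side subtracted; zero-point correction means adding, for each molecule, the energy that its harmonic vibrations keep at absolute zero.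

The reaction energies in electronic energy are -14.9 kcal/mol (the phenylsulfonyl member) and -16.1 kcal/mol (the 4-(methylthio)phenyl member), so that the 4-(methylthio)phenyl member lies 1.2 kcal/mol lower.

The phenylsulfonyl member has a reaction energy of -11.5 kcal/mol in the zero-point-corrected energy, the 4-(methylthio)phenyl member one of -12.7 kcal/mol: the 4-(methylthio)phenyl member is lower in reaction energy by 1.2 kcal/mol.

Run the 4-(methylthio)phenyl member's reaction forwards and the phenylsulfonyl member's backwards, on paper: the energy of that exchange is the 4-(methylthio)phenyl member's reaction energy less the phenylsulfonyl member's.

The phenylsulfonyl member's reaction energy shifts by +3.4 kcal/mol between electronic energy and the zero-point-corrected energy; the 4-(methylthio)phenyl member's shifts by +3.4 kcal/mol: the difference stays at -1.2 kcal/mol, the same to the tenth.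

From 505 reactions of this class 490 pairs were formed and counted: signs aside, the median is 4.1 kcal/mol for a reaction energy's shift and 0.2 kcal/mol for a difference's change, and 0.4 kcal/mol bounds the change in eight pairs out of ten; for the 350 pairs that can be ranked in electronic energy, the ranking in the zero-point-corrected energy is the same in 336, reversed in none and too close to call in 14; this pair is part of that count.

For a pair of the class that was not counted, the difference in electronic energy serves as the estimate in the zero-point-corrected energy, to within 0.4 kcal/mol eight times out of ten; of the 350 ranked pairs the ranking survives in 336; single reaction energies are shifted at least twice as much, 4.1 kcal/mol against 0.2 kcal/mol in the median; the accuracy of the harmonic treatment is not what these counts test.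

In this pair the difference is the same to the tenth at both settings, within the rule's 0.4 kcal/mol; the 4-(methylthio)phenyl member stays the lower member, in electronic energy and in the zero-point-corrected energy.

How often such an estimate holds was counted on some computed cases of the class; for further cases it may hold less often.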